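Reading the groups off the drawing, this is the step to keep in front of me: `[H]/N=[C:5](\[NH:6][C:7](=O)C(=O)O)[CH2:4]N>>N[CH2:4][C:7](=O)C(=O)O.N=[C:5]=[NH:6]`. This step is classed by the bonds that change in it: a carbon-carbon bond forms, a carbon-carbon bond breaks, a carbon-nitrogen bond breaks and a carbon-nitrogen single bond becomes a double bond; the other members are steps that start from one molecule, taken from two public data sets and computed anew, that share this pattern. For the class it counts which bonds change and which of them share an atom, nothing else in the molecule; no member has more than 10 non-hydrogen atoms.

The reactant `[H]/N=[C:5](\[NH:6][C:7](=O)C(=O)O)[CH2:4]N` is one open-chain molecule, and C5 is its centre. C5 carries three groups: a terminal imine nitrogen with its one hydrogen, double-bonded to C5; the methylene carbon C4; and N6, which bears one hydrogen. The other substituent on C4 is a primary amino group. N6 links C5 to C7, and that makes N6 both an amidine nitrogen and an amide nitrogen. C7 is the amide carbonyl carbon: it bears a doubly bonded oxygen, and its third neighbour is the carbon of a carboxylic acid group. The reacting atoms lie along one chain, C4, C5, N6, C7, with C4 and C7 at its two ends and no bond between them in the reactant.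

In this one step, the C4-C7 bond forms between those two ends. C4-C5 breaks and N6-C7 breaks, and N6-C5 rises to a double bond. At the saddle point the reacting atoms form a ring of four atoms. One molecule gives two. In `N[CH2:4][C:7](=O)C(=O)O`, C7 is a ketone carbon bonded to the new aminomethyl carbon C4, and it stands next to the carboxylic acid group. In `N=[C:5]=[NH:6]`, a carbodiimide, C5 bears only two nitrogens, each through a double bond.

Barriers from the minimum at the reactant end of the path, in electronic energy, in the gas phase, on geometries optimised at B3LYP-D3(BJ)/def2-SVP. From B3LYP/def2-SVP to B3LYP-D3(BJ)/def2-SVP this step's barrier goes from 83.3 kcal/mol to 81.6 kcal/mol: by -1.7 kcal/mol. The 162 steps of its class computed alike show -0.6 kcal/mol in the median for that change, eight of ten between -1.7 kcal/mol and +0.2 kcal/mol: this step lies at the lower edge of that span. Here the allowance outweighs the class's median move, -0.6 kcal/mol; what carries over to a next step computed alike is the barrier at B3LYP/def2-SVP plus the class's median, with an allowance of 1.1 kcal/mol, as an estimate of the barrier at B3LYP-D3(BJ)/def2-SVP: the sum lay that near in eight of ten or more of the steps counted. If nothing is added, this step's barrier at B3LYP/def2-SVP is 1.7 kcal/mol off the one at B3LYP-D3(BJ)/def2-SVP; the sum with the median, 82.7 kcal/mol, is 1.1 kcal/mol off, within the allowance. This step is itself among the 162 steps counted.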